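`CC[N+:2](=[CH2:1])[O-:5].C[N:3]=[CH2:6]`

Five reacting atoms, C1, N2, O5, N3 and C6, make up the ring at the transition state of `CC[N+:2](=[CH2:1])[O-:5].C[N:3]=[CH2:6]>>CC[N:2]1[CH2:1][CH2:6][N:3](C)[O:5]1`. The step drawn here, read from left to right, is a 1,3-dipolar cycloaddition of a nitrone to an imine. This way round is one of two ways in which these two partners could add; calculation alone does not settle which way such partners take in an experiment.

Which molecules meet? The nitrone `[CH2:1]=[N+:2]([O-:5])CC` carries an ethyl group on N2, and N2 bears the formal positive charge. N2 is double-bonded to the methylene carbon C1 and single-bonded to O5, which bears the formal negative charge. The imine `[CH2:6]=[N:3]C` has a methyl group on N3 and a double bond from N3 to the methylene carbon C6.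

Which bonds change? C1-C6 forms between the two methylene carbons, and O5-N3 forms between the nitrone oxygen and the imine nitrogen. C1-N2 drops to a single bond, and C6-N3 drops to a single bond. The transition state of this step is exo.

What is new in the product? In `CC[N:2]1[CH2:1][CH2:6][N:3](C)[O:5]1` a five-membered ring carries O5 between two nitrogens, N2 and N3, each neutral with three single bonds.

In the steps of this class two molecules meet at the saddle point; either barrier is a height above the separated molecules; energies, harmonic frequencies and geometries are from B3LYP-D3(BJ)/def2-SVP, each gas ideal, 1 atm, 298.15 K. Three terms lead from the electronic barrier to the free energy of activation: zero-point energy, thermal enthalpy, and minus the temperature times the entropy, each as a change. This step has an electronic barrier of 14.9 kcal/mol; in free energy it stands at 28.8 kcal/mol: a correction of +13.9 kcal/mol. Taken alone the entropy term amounts to +13.0 kcal/mol; joining two freely moving molecules into one unit at the saddle point trades translation and rotation for vibration.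

The class is counted over 65 steps: their median correction is +15.0 kcal/mol, and four in five of them fall between +14.4 kcal/mol and +15.8 kcal/mol; the step told here lies under that range. A margin of 0.8 kcal/mol around the electronic barrier plus 15.0 kcal/mol took in at least four in five of these steps: keep it for a further step. Here: 14.9 kcal/mol plus 15.0 kcal/mol makes 29.9 kcal/mol, against 28.8 kcal/mol computed: 1.1 kcal/mol apart, outside the margin.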